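`C[N@@+:5](c1ccccc1)([CH2:1][C:8]#[CH:9])[O-:4]>>C[N:5](c1ccccc1)[O:4][CH:9]=[C:8]=[CH2:1]`

`C[N@+:5](c1ccc([N+](=O)[O-])cc1)([CH2:1][C:8]#[CH:9])[O-:4]>>C[N:5](c1ccc([N+](=O)[O-])cc1)[O:4][CH:9]=[C:8]=[CH2:1]`

Each of the two reactions drawn here, read from left to right, is a [2,3] shift of propargylamine N-oxides to O-allenyl hydroxylamines.

Same in both, for my notes: a propargyl chain on nitrogen, with C1 as its methylene and C8 and C9 as the alkyne carbons, C9 being the terminal one that carries a hydrogen. N5 also bears a methyl group and the oxide oxygen O4. The drawing puts a formal plus on N5 and a formal minus on O4, and each reactant is a tertiary amine oxide.

Bond changes, identical for both reactions: C9-O4 forms and C1-N5 breaks, in the same step. Along the chain, C8-C1 rises to a double bond and C9-C8 drops to a double bond.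

The one thing changed is the aryl group on N5. The phenyl member has an unsubstituted phenyl ring there; the 4-nitrophenyl member has a ring carrying a nitro group. Either ring is attached directly to N5, an atom that gives up a bond in the reaction. The nitro group stands further off, on the ring position opposite the carbon bonded to N5.

Products: N5 and O4 carry no formal charge now. N5 keeps its methyl group, its ring and O4, the nitrogen-oxygen bond stays, and O4 links N5 to C9. C9, C8 and C1 make up an allene, with C8 in the middle and a terminal methylene at C1.

One set of geometries, from the gas phase, serves both media; electronic energy and the level B3LYP-D3(BJ)/def2-SVP apply to every barrier here; the two barriers have the same kind of zero: the reactant at its lowest located minimum; which barrier is the lower is said only for gaps over 1.0 kcal/mol.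

For the phenyl member the barrier in the gas phase is 12.6 kcal/mol, for the 4-nitrophenyl member it is 11.9 kcal/mol: the two lie 0.7 kcal/mol apart, too close to call.

The barriers in a conductor-like polarizable continuum model of toluene are 13.9 kcal/mol for the phenyl member and 12.8 kcal/mol for the 4-nitrophenyl member, a gap of 1.1 kcal/mol with the 4-nitrophenyl member as the lower.

The barriers move by +1.3 kcal/mol for the phenyl member and by +0.9 kcal/mol for the 4-nitrophenyl member between the gas phase and the conductor-like model of toluene: the gap (the 4-nitrophenyl member's barrier less the phenyl member's) goes from -0.7 kcal/mol to -1.1 kcal/mol and so moves by 0.4 kcal/mol.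

Taking the counted pairs of the class together, 46 pairs of 36 reactions, barriers move by 1.6 kcal/mol in the median, gaps by 0.2 kcal/mol, each taken without its sign; in eight of ten pairs the gap moves by 0.4 kcal/mol at most; of the 18 pairs whose gap is called in the gas phase, the order in the conductor-like model of toluene is the same in 15, the reverse in none and too close to call in 3; this pair is among those counted.

Where a further pair of the class comes in, what the gap is in the gas phase serves as the estimate in the conductor-like model of toluene, and eight of ten stay within 0.4 kcal/mol of that; a single barrier is another matter: its median move, 1.6 kcal/mol, is at least twice the gap's, 0.2 kcal/mol; the 0.4 kcal/mol comes from the spread of the gaps' moves and says nothing of the error of the continuum model.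

For this pair the gap's move is 0.4 kcal/mol: within the 0.4 kcal/mol that covers eight cases of ten; too close to call in the gas phase, the pair's order is called in the conductor-like model of toluene: the 4-nitrophenyl member has the lower barrier.

How often such an estimate holds was counted on some computed cases of the class; for further cases it may hold less often.

B3LYP-D3(BJ)/def2-SVP puts the gas-phase barriers too low: on the same geometries ωB97M-V/def2-TZVP gives 22.6 kcal/mol for the phenyl member and 21.5 kcal/mol for the 4-nitrophenyl member.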